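The first reaction as drawn: `[H]/[N:2]=[CH:13]/CN[CH:3](C)[NH2:14]>>[H]/[N:14]=[C:3](\C)NC[CH2:13][NH2:2]`. The second reaction as drawn: `C[C:10](=O)[O:7][C:4](C(N)=O)=[CH2:11]>>C[C:10](=O)[CH2:11][C:4](C(N)=O)=[O:7]`. How far apart, in electronic energy and again in free energy, lie the barrier of the double hydrogen transfer along the imine chain and the barrier of the acetyl shift in the enol ester?

Trust neither arrow yet; read each drawing atom by atom and count. The first reaction begins with an open chain of seven heavy atoms, four carbons and three nitrogens, with no ring anywhere. At one end stands an imine, the double bond C13-N2, with one hydrogen on C13 and one on N2. C13 is bonded to a methylene group, the methylene group is bonded to a secondary amine nitrogen, and that nitrogen is bonded to C3. C3 is a saturated carbon with four different neighbours: a methyl group, the chain nitrogen, the primary amino nitrogen N14 and the hydrogen H3. N14 carries two hydrogens, and one of them is H14. Now the right side, checked the same way. C13 carries two hydrogens there, one of them the former H3, and N2 carries two, one of them the former H14. C3 has kept its methyl group and its chain nitrogen and holds no hydrogen at all, and N14 holds one. C3 is now the amidine carbon, and N2 is the nitrogen of a primary amine. Four bonds to hydrogen take part. C3-H3 breaks and C13-H3 forms. N14-H14 breaks and N2-H14 forms. C3-N14 rises to a double bond, and C13-N2 drops to a single bond. All of it belongs to one step, and at the transition state the reacting atoms form a ring of six atoms: C3, H3, C13, N2, H14 and N14. The methyl group, the methylene group and the chain nitrogen stand outside that ring. Nothing has left the molecule. What is there at the end that was missing at the start is a carbon-nitrogen double bond at the opposite end of the chain, with a primary amine where the imine stood.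

The second reaction starts from another molecule altogether, open-chained again, with nine heavy atoms: five carbons, three oxygens and one nitrogen. The molecule is built around C4, which holds a double bond to the terminal methylene carbon C11, a single bond to O7 and a single bond to the carbon of a primary amide group. O7 links C4 to C10. C10 is the carbonyl carbon of an acetyl group, and it carries a methyl group and a doubly bonded oxygen besides. The molecule is an enol ester, with the acetyl group on the enol oxygen O7. On the right side C10 is bonded to C11, and O7 is bonded to C4 alone. C4 and C10 are both ketone carbons there, with C11 as a methylene group between them, and the amide group still stands on C4. C11-C10 forms and C10-O7 breaks. C4-O7 rises to a double bond, and C11-C4 drops to a single bond. At the transition state the reacting atoms form a ring of four atoms: C10, O7, C4 and C11. Every hydrogen stays on the atom that held it at the start: three on the methyl group, two on C11, two on the amide nitrogen. The acetyl group has travelled from oxygen to carbon.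

Now lay the two drawings side by side and demand the evidence for each likeness. Both are isomerisations: left and right side carry the same atoms, with one uncharged molecule on each side. Both shift a double bond: in the imine chain from one carbon-nitrogen pair to another, in the enol ester from a carbon-carbon pair to a carbon-oxygen pair. Both keep a methyl group untouched. The drawings also part ways. The imine chain holds nitrogen as its sole heteroatom, and the enol ester holds oxygen and nitrogen. The left side of the imine chain shows eleven bonds to hydrogen, that of the enol ester seven. The travelling atoms in the first reaction are two hydrogens, and the travelling unit in the second reaction is a whole acetyl group. The reacting ring has six atoms in one drawing and four in the other. Set side by side, in the first reaction a hydrogen is among the atoms whose bonds form or break, in the second reaction none is; both start from one molecule and end as one; the two are paired because their electronic barriers lie within 5.0 kcal/mol, their heavy atoms within three, they share no molecule and are not of one class.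

The level is ωB97M-V/def2-TZVP on geometries from B3LYP-D3(BJ)/def2-SVP in the gas phase throughout; each barrier is counted from the minimum at the reactant end of the path. Zero-point and thermal terms come from a frequency calculation at B3LYP-D3(BJ)/def2-SVP, at 298.15 K.

From electronic energy to free energy, the first reaction's barrier in kcal/mol reads 46.5 (electronic energy), 43.1 (zero-point energy added), 42.3 (enthalpy), 44.1 (free energy, harmonic, 1 atm), 44.0 (free energy, low modes after Grimme, 1 M). The barrier of the second reaction, kind by kind, in kcal/mol: 45.7 (electronic energy), 44.1 (with zero-point energy), 44.0 (enthalpy), 44.6 (free energy, harmonic, 1 atm), 44.3 (free energy, low modes after Grimme, 1 M).

Back on the left side of each drawing stands a single uncharged molecule. From 1 atm to 1 M neither free-energy barrier moves: in each reaction one species becomes one saddle point. The low modes' treatment after Grimme moves the first reaction's barrier by about -0.2 and the second's by about -0.3 kcal/mol in the last step, apart from the standard state.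

The two barriers lie within 1.0 kcal/mol of each other at both ends of the series, in electronic energy and in free energy (low modes after Grimme, 1 M). Step by step, the first reaction's barrier less the second's changes by -1.8 with zero-point energy, by -0.7 on the way to enthalpy, by +1.2 on the way to free energy and by +0.2 kcal/mol in the last step: together -1.1 kcal/mol, from +0.8 kcal/mol in electronic energy to -0.3 kcal/mol in free energy (low modes after Grimme, 1 M); a plus raises the first reaction's barrier against the second's. Of the four steps zero-point energy moves the gap most; in 74 of every 100 pairs of this kind (a hydrogen at the changing bonds in one reaction alone; both from one molecule to one) drawn as this one is, computed alike, in which one step leads at all, the same step leads; the parts of zero-point energy and of the step to free energy have opposite signs. Adding zero-point energy moves the first reaction's barrier by -3.4 and the second reaction's by -1.6 kcal/mol: the first reaction's step is the lower by 1.8 kcal/mol.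

In the drawing of the hydrogen transfer, C3-H3 sits on the methyl-bearing carbon, the same carbon that holds N14. Above 2,500 cm-1 the first reaction has eleven modes in the reactant and nine at the saddle point, the second seven and seven; in both the first count equals the number of bonds to hydrogen atoms; the first reaction has two such modes fewer at its saddle point and two bonds to hydrogen that break, C3-H3 and N14-H14; the second reaction has none fewer and none that breaks. Across the imine chain and the enol ester, the modes above 2,500 cm-1 move the first reaction's barrier by -9.0 and the second's by 0.0 kcal/mol: the first reaction's part is the lower by 9.0 kcal/mol; all other modes together move the first's by +5.6 and the second's by -1.6 kcal/mol. With the imine chain set beside the enol ester, as in 79 of 100 pairs of this kind, the reaction with a hydrogen among the atoms whose bonds form or break has the lower zero-point step; this share is counted over all pairs of the kind, and asks only which zero-point step is the lower. The modes above 2,500 cm-1 are the stretches of the bonds to hydrogen; in the first reaction the two bonds to hydrogen that break have no such stretch at the saddle point, and these stretches' zero-point energy comes off the barrier; of the 9.0 kcal/mol that the modes above 2,500 cm-1 put between the two zero-point steps, all other modes together take back 7.2 kcal/mol.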